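`CS[C:7](=[S:1])[O:8][c:9]1cccc(-c2ncco2)c1`

C9-S1 has to be made and C9-O8 has to be broken in `CS[C:7](=[S:1])[O:8][c:9]1cccc(-c2ncco2)c1>>CS[C:7]([S:1][c:9]1cccc(-c2ncco2)c1)=[O:8]`.

As drawn, from left to right, this step is a 1,3 shift of an aryl group from oxygen to sulfur in O-aryl thiono compounds.

The molecule on the left, `CS[C:7](=[S:1])[O:8][c:9]1cccc(-c2ncco2)c1`, is a dithiocarbonate. Its central carbon, C7, bears three atoms: S1 through a double bond, O8 through a single bond, and a second sulfur through a single bond. That second sulfur carries a methyl group. S1 has C7 as its one neighbour, while O8 has two neighbours, C7 and C9. C9 is a carbon of a benzene ring and bears no hydrogen; each of the two ring carbons beside it bears one. Meta to C9, the benzene ring carries an oxazole ring, joined through the oxazole carbon that stands between its nitrogen and its oxygen. The oxazole is a five-membered ring.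

The molecule on the right, `CS[C:7](=[O:8])[S:1][c:9]1cccc(-c2ncco2)c1`, is a dithiocarbonate too, and an isomer of the one on the left. Here S1 has two neighbours, C7 and C9, and O8 has C7 as its one neighbour. The atom that joins the benzene ring to C7 is now S1. At the central carbon, O8-C7 rises to a double bond and C7-S1 drops to a single bond. C7 is a carbonyl carbon on this side, flanked by two sulfur atoms, one of which is S1.

One set of geometries, optimised at B3LYP-D3(BJ)/def2-SVP, serves both levels; each reaction energy is taken between the reactant and the product, each at its lowest located minimum; electronic energies in the gas phase are used throughout. This step's reaction energy is -13.3 kcal/mol at B3LYP-D3(BJ)/def2-SVP and -15.6 kcal/mol at B3LYP-D3(BJ)/def2-TZVP: a shift of -2.3 kcal/mol. In this class, with 253 steps counted, the same change of level shifts the reaction energy by -2.4 kcal/mol in the median, by -2.9 kcal/mol to -2.2 kcal/mol in eight of ten; among those counted, this step lies inside that span. For a further step in this class, the class's rule gives that step's reaction energy at B3LYP-D3(BJ)/def2-TZVP as the one at B3LYP-D3(BJ)/def2-SVP less 2.4 kcal/mol, give or take 0.5 kcal/mol (how far that span reaches from its median); what the margin covers is the shift's spread among the counted steps, not the error of either level. For this step the rule yields -13.3 kcal/mol less 2.4 kcal/mol, that is -15.7 kcal/mol; the calculation at B3LYP-D3(BJ)/def2-TZVP has -15.6 kcal/mol, a gap of 0.1 kcal/mol, inside the margin; taken over unchanged, the value at B3LYP-D3(BJ)/def2-SVP would lie 2.3 kcal/mol from the one at B3LYP-D3(BJ)/def2-TZVP.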